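I start with what the forecaster could see: the structures, the bonds that change, the level, the medium and the question asked. It could see no number of the calculation. I take the same view of the drawing. The step is `N#CC[N:1]=[N+:7]=[N-:2].CCCC[C:3]#[CH:5]>>CCCC[c:3]1[n:2][n:7][n:1](CC#N)[cH:5]1`. As drawn, from left to right, this step is a 1,3-dipolar cycloaddition of an azide to an alkyne. Partner A is `N#CC[N:1]=[N+:7]=[N-:2]`, which bears N1, N2 and N7, and partner B is `[CH:5]#[C:3]CCCC`, which bears C3 and C5.

I read the atoms off. N1 carries a cyanomethyl group. N7 is the central nitrogen and N2 the terminal one. C3 carries the butyl chain and C5 carries the hydrogen. C3 and C5 share the triple bond. N1-C5 and N2-C3 form. The product is a five-membered ring with three nitrogens in a row.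

Now the forecast. The forecaster reasoned that neither partner was strongly activated. It reasoned that the orbital energies would stay mismatched. It thought the azide would have to bend and the alkyne would have to distort at both carbons. The forecaster expected the entropy loss of bringing two molecules together to add to the barrier. From these points the forecaster inferred a figure for the barrier.

Then the two forming bonds. The forecaster reasoned that C5 would be the more nucleophilic end of the alkyne and, mistakenly, that N1 would be the electron-poorer nitrogen, though in an azide this substituted nitrogen is the nucleophilic end and the terminal one is the electrophilic end. It expected N1-C5 to be the shorter of the two. It expected N2-C3 to be the longer, since that bond would reach the internal carbon with the butyl chain. The forecaster concluded that the required distortion would make the transition state central.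

Now I turn to the calculation and go to the saddle point. The optimised structure has an N1-C5 distance of 2.22 Å at the transition state. The forecast of 2.15 Å for N1-C5 is 0.07 Å shorter than the calculated value and counts as a hit.

I move to the other forming bond. The same structure has an N2-C3 distance of 2.17 Å. The forecast of 2.30 Å for N2-C3 is 0.13 Å longer than the calculated value and counts as a hit.

I need the far end of the path for scale. The finished ring has an N1-C5 distance of 1.36 Å at the product end of the path and an N2-C3 distance of 1.37 Å.

Distances alone are a crude ruler, so I add a second one. By bond order is meant the Wiberg bond order in the IAO basis, by charge the IAO charge, at B3LYP-D3(BJ)/def2-SVP. At the saddle point I read an N1-C5 bond order of 0.27 at the transition state and an N2-C3 bond order of 0.29. I check the bonds inside the partners as well. There the calculation has an N7-N2 bond order of 2.14 and a C5-C3 bond order of 2.54. On average the two forming bonds stand at 22% of their change in bond order. The blind forecast that the transition state would be central does not hold: the transition state is early.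

Next come the energies. Energies are given in free energy (harmonic, 1 atm) at ωB97M-V/def2-TZVP//B3LYP-D3(BJ)/def2-SVP in the gas phase and a barrier is counted from the separated molecules, unless something else is named. I begin with what each partner pays at the saddle point. Partner A carries an electronic distortion energy of partner A of 18.7 kcal/mol at B3LYP-D3(BJ)/def2-SVP in the gas phase. Partner B carries an electronic distortion energy of partner B of 7.4 kcal/mol at B3LYP-D3(BJ)/def2-SVP in the gas phase. The contact between the two brings an electronic interaction energy of -12.5 kcal/mol between the two distorted partners at the transition state at B3LYP-D3(BJ)/def2-SVP in the gas phase.

I note the overall step before the climb. It has a reaction energy that comes to -56.2 kcal/mol in free energy (harmonic, 1 atm) between the separate, relaxed molecules of the two sides at ωB97M-V/def2-TZVP//B3LYP-D3(BJ)/def2-SVP in the gas phase.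

Last, the climb itself. The calculation starts from a 13.5 kcal/mol barrier in electronic energy above the separated molecules at B3LYP-D3(BJ)/def2-SVP in the gas phase. The figure I came for is a 31.5 kcal/mol barrier in free energy (harmonic, 1 atm) above the separated molecules at ωB97M-V/def2-TZVP//B3LYP-D3(BJ)/def2-SVP in the gas phase. The blind forecast of 29.0 kcal/mol for the barrier in free energy (harmonic, 1 atm) above the separated molecules at ωB97M-V/def2-TZVP//B3LYP-D3(BJ)/def2-SVP in the gas phase lies 2.5 kcal/mol under the calculated value.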